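`COC(=O)C[c:5]1[n:8][n:4][cH:2][n:6][n:3]1.CO[C:10]#[CH:11]>>COC(=O)C[C@@:5]12[N:8]=[N:4][C@@H:2]([N:6]=[N:3]1)[CH:11]=[C:10]2OC`

`Br[c:5]1[n:8][n:4][cH:2][n:6][n:3]1.CO[C:10]#[CH:11]>>CO[C:10]1=[CH:11][C@@H:2]2[N:4]=[N:8][C@@:5]1(Br)[N:3]=[N:6]2`

One class holds both reactions shown: taken from left to right as drawn, either one is a Diels-Alder reaction of an azine with an alkyne.

The (methoxycarbonyl)methyl member and the bromo member have the same alkyne on the left-hand side, with its methoxy group on C10 and a hydrogen on C11, and each has a hydrogen on C2 of the second molecule. That second molecule is, in each member, a six-membered ring of four nitrogen atoms and two carbon atoms. Its ring atoms run C5, N8, N4, C2, N6, N3 and back to C5. The right-hand side of each reaction is a single bicyclic molecule whose bridgehead atoms C5 and C2 are linked through three bridges: N3-N6, N8-N4 and C10-C11. Two bonds form, C5-C10 and C2-C11. The triple bond is gone: C10-C11 drops to a double bond. Of the former ring, C5-N3, C5-N8, N6-C2 and N4-C2 each drop to a single bond, while N3-N6 and N8-N4 each rise to a double bond.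

The one group that is changed stands on C5. The (methoxycarbonyl)methyl member carries a methylene carbon there, which bears the ester group, and the bromo member carries a bromine atom. On the left-hand side C5 is a ring carbon; on the right-hand side it is a bridgehead bound to C10. In each member the group sits on an atom whose bonds change, on both sides of the reaction, and in the (methoxycarbonyl)methyl member the ester group is separated from C5 by the methylene carbon.

The four numbers rest on the structures optimised at B3LYP-D3(BJ)/def2-SVP, on which the harmonic frequencies are computed at the same level; what is compared throughout is the reaction energy at B3LYP-D3(BJ)/def2-SVP in the gas phase; reaction energies are ranked with their signs, the more negative being the lower, and not ranked at 1.0 kcal/mol or less apart; a reaction energy is, for both members, the difference between the separate, relaxed molecules of the two sides, left-hand side subtracted from right-hand side; each free energy is that of ideal gases at 1 atm and 298.15 K; where two molecules become one, the free motion of two is traded for vibration in one, and the entropy so lost puts the reaction energy in free energy above the electronic one.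

The reaction energies in electronic energy are -49.1 kcal/mol (the (methoxycarbonyl)methyl member) and -46.9 kcal/mol (the bromo member): a difference of 2.2 kcal/mol, and the (methoxycarbonyl)methyl member lies lower.

For the reaction energy in free energy the calculation returns -30.7 kcal/mol for the (methoxycarbonyl)methyl member and -29.8 kcal/mol for the bromo member, 0.9 kcal/mol from each other: no lower member is named.

Run the bromo member's reaction forwards and the (methoxycarbonyl)methyl member's backwards, on paper: the energy of that exchange is the bromo member's reaction energy less the (methoxycarbonyl)methyl member's.

As the kind of energy changes, the (methoxycarbonyl)methyl member's reaction energy shifts by +18.4 kcal/mol, the bromo member's by +17.1 kcal/mol: the difference goes from +2.2 kcal/mol to +0.9 kcal/mol, a change of 1.3 kcal/mol.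

For this class the count runs over 100 pairs, which draw on 84 reactions: 1.0 kcal/mol is the median size of a difference's change, 16.9 kcal/mol that of a reaction energy's shift; in eight pairs out of ten the change is 1.6 kcal/mol or less; of 82 pairs with a lower member in electronic energy, that member is still the lower in free energy in 77, the other one in none, and the call is too close in 5; the pairs counted for the class include this pair.

For one more pair from the class, the difference in electronic energy serves as the estimate in free energy, to within 1.6 kcal/mol eight times out of ten; the ranking is kept in 77 of 82 ranked pairs; a difference changes by 1.0 kcal/mol in the median, a reaction energy on its own shifts by 16.9 kcal/mol: at least twice as much; what is measured is the change of the kind of energy, not the error of the harmonic treatment.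

Held against that rule, this pair's difference changes by 1.3 kcal/mol, within the rule's 1.6 kcal/mol; in electronic energy the lower reaction energy belongs to the (methoxycarbonyl)methyl member; in free energy the call is too close.

How often such an estimate holds was counted on some computed cases of the class; for further cases it may hold less often.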